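Let us begin with what the forecaster could see, and what not. It had the two drawn structures, the list of bonds that change, and the method and medium. It had no number from the calculation. You can look at the same drawings: the reactant is `C=[C:5](/[CH:4]=[N:9]/O)[CH2:8]O` and the product is `C=[C:5]=[CH:4][N:9](O)[CH2:8]O`.

What do the drawings say? In the reactant the hydroxymethyl carbon C8 is bonded to C5, and C5 is bonded to C4, which carries a double bond to N9. In the product C8 is bonded to N9. So C8-C5 breaks and C8-N9 forms. C5-C4 rises to a double bond, and C4-N9 drops to a single bond. The four reacting atoms C8, C5, C4 and N9 form a ring at the transition state.

How did the forecaster reason from there? The forecaster reasoned that a saturated carbon would have to bridge the three-atom unit in a tight cyclic arrangement. It reasoned that C8 would be partly bonded to both termini at once. The forecaster judged such a thermal shift of an alkyl group to be electronically disfavoured, and it thought that neither hydroxyl group would help. The forecaster thought that the product would give up the conjugation of the reactant for an allene, so it expected a strongly uphill step. From that it inferred that the transition state should be late and should look like the allene product. The forecaster concluded that C8-N9 would be fairly well formed there, and that C8-C5 would be stretched further. For the barrier it expected the disfavoured shift and the uphill energy to combine into a very high value.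

Now the calculation, beginning with geometry. The saddle point shows C8-N9 at 2.27 Å and C8-C5 at 2.45 Å at the transition state. How far has each bond changed? A word on the measure: bond orders are Wiberg bond orders in the IAO basis and charges are IAO charges, at B3LYP-D3(BJ)/def2-SVP on the data set's geometries. The calculation gives a bond order of 0.35 for C8-N9 at the transition state and a bond order of 0.32 for C8-C5. In shares of the change, C8-N9 stands at 35% of its change in bond order, and C8-C5 stands at 68% of its change in bond order. For the pair, on average the two forming and breaking bonds stand at 52% of their change in bond order. The two bonds inside the chain show a bond order of 1.52 for C5-C4 and a bond order of 1.41 for C4-N9.

Now you need energies, and with them a convention: what follows is electronic energy at B3LYP-D3/TZVP in the gas phase wherever nothing else is named, with each barrier counted from the reactant as the data set optimised it on its own. The RGD1 data set reports no path followed from this saddle point at a DFT level; it assigned the saddle point to this reaction with a trained classifier; the energies, at B3LYP-D3/TZVP, are the set's own, and the bond orders and charges are ours, at B3LYP-D3(BJ)/def2-SVP on the set's geometries. How high is the climb? The calculation gives a 91.5 kcal/mol barrier in electronic energy at B3LYP-D3/TZVP in the gas phase (above the reactant as the data set optimised it on its own). Between the two sides the calculation gives a reaction energy in electronic energy at B3LYP-D3/TZVP in the gas phase (between the molecules of the two sides, each as the data set optimised it on its own) that comes to 27.0 kcal/mol. For the way back the calculation gives a reverse barrier of 64.5 kcal/mol in electronic energy at B3LYP-D3/TZVP in the gas phase (above the product as the data set optimised it on its own).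

That leaves the verdicts, item by item. On the forming bond: the blind forecast of 2.02 Å for C8-N9 at the transition state is 0.25 Å shorter than the calculated value. On the breaking bond: the forecast of 2.15 Å for C8-C5 is 0.30 Å shorter than the calculated value. On the place of the saddle point: the blind forecast that the transition state would be late does not hold: the saddle point is central. On the barrier: the blind forecast of 58.0 kcal/mol for the barrier in electronic energy at B3LYP-D3/TZVP in the gas phase (above the reactant as the data set optimised it on its own) lies 33.5 kcal/mol under the calculated value.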